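`COC[C@@:8](C)([CH2:6][CH:1]=[CH2:2])[CH:7]=[CH2:5]`

C8 in `COC[C@@:8](C)([CH2:6][CH:1]=[CH2:2])[CH:7]=[CH2:5]` bears four different carbon groups and no hydrogen: a methyl group, a methoxymethyl group, a vinyl group made up of C7 and C5, and an allyl group made up of C6, C1 and C2. So C8 is a stereocentre. The oxygen of the methoxymethyl group stands one carbon away from C8, and that carbon and the methyl carbon lie outside the reacting atoms. Read as a chain, the reacting carbons run C2, C1, C6, C8, C7, C5, with a double bond at each end. C8 is the one carbon in that chain with substituents on it. C6 is a plain methylene group, C1 and C7 each carry one hydrogen, and C2 and C5 are methylene ends.

In this reaction C2-C5 forms, C6-C8 breaks, C1-C6 rises to a double bond, C8-C7 rises to a double bond, C2-C1 drops to a single bond and C7-C5 drops to a single bond. All of this happens in the same step. At the saddle point the reacting atoms form a ring of six atoms, in a boat shape.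

The product is `COC/[C:8](C)=[CH:7]/[CH2:5][CH2:2][CH:1]=[CH2:6]`, again an open chain with two carbon-carbon double bonds. The methyl group and the methoxymethyl group both stay on C8, which is now a doubly bonded carbon and no longer a stereocentre. Its partner in the double bond is C7, which keeps its one hydrogen. C5 and C2 are now two saturated methylene groups that link C7 to C1. At the other end of the chain, C1 and C6 make up a new vinyl group, with C6 as its methylene end.

As drawn, this reaction is a Cope rearrangement; a card of that class is counted over 32 such reactions that we have computed ourselves, each with a path that joins its two ends; all of them are computed here along the path that passes through a boat-shaped saddle point and forms the new stereogenic double bond in the (E) form, start from a 3,3-disubstituted 1,5-diene, and vary in the second group on the saturated carbon that bears a methyl group. A barrier counts from the minimum at the reactant end of the path; all energies are electronic, at ωB97M-V/def2-TZVP//B3LYP-D3(BJ)/def2-SVP in the gas phase. The card's median barrier is 44.5 kcal/mol, and eight of ten of its barriers lie between 40.9 kcal/mol and 47.0 kcal/mol. As an estimate for a member left out, the median of the others has a mean absolute error of 1.8 kcal/mol; for 56% of the members it lies within two kcal/mol. For this reaction the estimate, the median of the other members, is 44.5 kcal/mol. Its calculated barrier is 47.4 kcal/mol. Among the card's barriers this one lies over the upper end of the span that holds eight of ten. The estimate came out 2.9 kcal/mol too low, a miss larger than the card's mean error of 1.8 kcal/mol. At the saddle point, C2-C5: between 2.28 Å and 2.41 Å in eight of ten of the card's reactions, 2.36 Å by the card's estimate, 2.29 Å in the calculation; C6-C8: between 2.28 Å and 2.34 Å in eight of ten of the card's reactions, 2.30 Å by the card's estimate, 2.28 Å in the calculation. As judged by how far its bonds have changed, the saddle point is central.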